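In `c1oc[cH:5]c1[NH2:3]` an amino group, N3, hangs on one carbon of a five-membered ring that holds one oxygen atom. The neighbouring ring carbon, C5, bears the hydrogen H5; on its other side C5 is joined to a carbon next to the ring oxygen. N3 and C5 are linked through one carbon atom only. The product `C1=[C:5]=C([NH3+:3])[CH-]O1` shows what happens to H5. The bond C5-H5 breaks and the bond N3-H5 forms. As drawn, N3 then carries three hydrogens and a positive formal charge, C5 carries no hydrogen and stands between two double bonds inside the ring, and the ring carbon between the oxygen and the nitrogen-bearing carbon carries a negative formal charge. A neutral ring has become a ring with separated formal charges, with one hydrogen moved and nothing else added or removed.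

The saddle point of this hydrogen shift and the minima on both sides of it were optimised at B3LYP-D3(BJ)/def2-SVP; each other level named below is a single point on those structures. How high is the barrier of such a step, and how much does the number depend on the level that is asked? As a convention, what follows is electronic energy at B3LYP-D3(BJ)/def2-SVP in the gas phase wherever nothing else is named, with each barrier counted from the minimum at the reactant end of the path.

The shifts come before the barriers. For the dispersion term, at B3LYP-D3(BJ)/def2-SVP, in electronic energy, the D3(BJ) dispersion term moves the barrier, counted from the minimum at the reactant end of the path, by 0.1 kcal/mol, which counts as about the same. Next comes a change of level: going from B3LYP-D3(BJ)/def2-SVP to M06-2X/def2-TZVP//B3LYP-D3(BJ)/def2-SVP, in electronic energy in the gas phase, moves the barrier, counted from the minimum at the reactant end of the path, by 0.2 kcal/mol, which counts as about the same. For the remaining level, going from B3LYP-D3(BJ)/def2-SVP to ωB97M-V/def2-TZVP//B3LYP-D3(BJ)/def2-SVP, in electronic energy in the gas phase, moves the barrier, counted from the minimum at the reactant end of the path, by 0.7 kcal/mol, which counts as about the same.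

Now the barriers themselves: with the saddle point and the minima on both sides kept as optimised at B3LYP-D3(BJ)/def2-SVP, the barrier in electronic energy above the minimum at the reactant end of the path in the gas phase comes to 82.2 kcal/mol at B3LYP-D3(BJ)/def2-SVP, 82.3 kcal/mol at B3LYP/def2-SVP, 82.4 kcal/mol at M06-2X/def2-TZVP and 81.5 kcal/mol at ωB97M-V/def2-TZVP.

What does the step cost between its two minima? At the geometry's own level the computed result is a reaction energy of 77.3 kcal/mol in electronic energy between the minima at the two ends of the path at B3LYP-D3(BJ)/def2-SVP in the gas phase. Leaving out the dispersion term yields a reaction energy of 77.3 kcal/mol in electronic energy between the minima at the two ends of the path at B3LYP/def2-SVP//B3LYP-D3(BJ)/def2-SVP in the gas phase. The third level in the series gives a reaction energy of 74.9 kcal/mol in electronic energy between the minima at the two ends of the path at M06-2X/def2-TZVP//B3LYP-D3(BJ)/def2-SVP in the gas phase. The series closes with a reaction energy of 74.1 kcal/mol in electronic energy between the minima at the two ends of the path at ωB97M-V/def2-TZVP//B3LYP-D3(BJ)/def2-SVP in the gas phase.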